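In `Br[C:5]#[N+:4][O-:3].CC[C:1](C(F)(F)F)=[O:9]>>CC[C@@:1]1(C(F)(F)F)[O:3][N:4]=[C:5](Br)[O:9]1` I have to make two bonds, C5-O9 and O3-C1. O9-C1 drops to a single bond. I read the ends off the drawing. O3 and C5 are the two ends of `[O-:3][N+:4]#[C:5]Br`, and C1 and O9 are the carbon and the oxygen of the ketone `CC[C:1](=[O:9])C(F)(F)F`. O3 goes onto C1. C5 goes onto O9. The five atoms C1, O3, N4, C5 and O9 close into a ring, bromine stays on C5, and N4 ends up double bonded to C5. That is the ethyl member, and I take it as my reference.

Now the one change. I replace the ethyl group on C1 by a difluoromethyl group, and the ketone becomes `[O:9]=[C:1](C(F)F)C(F)(F)F`. The other molecule stays as drawn, and the trifluoromethyl group stays on C1 in both members. The varied group sits directly on C1, an atom that gains a bond. Two questions are open for me. How high is the barrier in each member? And what differs at the reacting atoms once the group on C1 is swapped?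

The barrier comes now. What follows is electronic energy at ωB97M-V/def2-TZVP on geometries from B3LYP-D3(BJ)/def2-SVP in the gas phase, with each barrier counted from the separated molecules, wherever nothing else is named. Between the two ketones, going from the difluoromethyl member to the ethyl member raises the barrier in electronic energy above the separated molecules at ωB97M-V/def2-TZVP//B3LYP-D3(BJ)/def2-SVP in the gas phase by 5.0 kcal/mol, from 3.0 kcal/mol to 8.0 kcal/mol.

I go to each transition state and fix my terms: bond orders are Wiberg bond orders in the IAO basis and charges are IAO charges, at B3LYP-D3(BJ)/def2-SVP. The transition state is early in both members. How far has O3-C1 come on the changed carbon, and then C5-O9? What do the two ends of the other molecule carry? The two members are about the same in the share of its change in bond order that C5-O9 has made, the share of its change in bond order that O3-C1 has made, the charge on C5 and the charge on O3, all at the transition state.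

I turn to the carbon with the swapped group. The charge on C1 at the transition state of the ethyl member, 0.31 e, is more positive than that at the transition state of the difluoromethyl member, 0.27 e. O9 is the atom that C1 holds by the double bond in each ketone. The ethyl member shows -0.41 e on O9 at the transition state of the ethyl member, and the difluoromethyl member shows -0.39 e on O9 at the transition state of the difluoromethyl member.

Where does each step end? The reaction energy in electronic energy between the separate, relaxed molecules of the two sides at ωB97M-V/def2-TZVP//B3LYP-D3(BJ)/def2-SVP in the gas phase for the ethyl member, -46.9 kcal/mol, is higher than that for the difluoromethyl member, -49.5 kcal/mol.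

One check remains on the two barriers: the barrier in electronic energy above the separated molecules at B3LYP-D3(BJ)/def2-SVP in the gas phase for the ethyl member, 5.8 kcal/mol, is higher than that for the difluoromethyl member, 1.5 kcal/mol.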